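How close can someone get to this step's barrier and transition state from the drawn structures alone?

Start with what the forecaster could see, and what it could not. It saw the structures and the bonds that change, and it saw no number of the calculation. The step as drawn is `COCc1ccc[n:8]c1.C1C[CH:4]([Cl:7])C1>>COCc1ccc[n+:8]([CH:4]2CCC2)c1.[Cl-:7]`. The step drawn here, read from left to right, is a Menshutkin-type alkylation of an azine at nitrogen by an alkyl halide. Partner A is `COCc1ccc[n:8]c1`, which bears N8, and partner B is `[Cl:7][CH:4]1CCC1`, which bears C4 and Cl7.

Read the drawing slowly. Partner A is a six-membered ring with one nitrogen and a methoxymethyl group on a ring carbon. Partner B is a four-membered carbon ring with one chlorine on it. N8 is that nitrogen, and C4 is the ring carbon that bears Cl7. N8-C4 forms and C4-Cl7 breaks, so the right side shows a cation with its formal charge on N8 beside a free chloride.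

Now follow the forecaster's reasoning. The forecaster pictured N8 attacking C4 from the back side. It expected partner A to behave as an ordinary, moderately good nucleophile. It reasoned that a secondary carbon should react more slowly than a methyl or primary one. The forecaster argued that the ring would resist the flattening of C4 at the transition state. Both costs were expected to put the barrier above that of a simple primary chloride. It expected the polar medium to stabilise the forming ion pair and keep the barrier from being prohibitive. For the geometry it expected C4-Cl7 to be stretched past its normal length and N8-C4 to be still long. The forecaster assumed that the ions on the right would lie uphill in free energy from the neutral molecules on the left. It concluded that the transition state should be late.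

Let us take the calculation in the order a reader of the drawing would ask: the shape of the saddle point, its height, and then how far each bond has travelled. The saddle point has a single imaginary frequency of 385i cm-1, and the path runs in one stage. Its three reacting atoms are arranged with an angle N8-C4-Cl7 of 157° at the transition state.

Take the breaking bond next. Partner B starts with a C4-Cl7 distance of 1.83 Å at the reactant end of the path. The optimised saddle point has a C4-Cl7 distance of 2.46 Å at the transition state. The forecast of 2.35 Å for C4-Cl7 is 0.11 Å shorter than the calculated value and counts as a hit.

Now the forming bond, read from the other end of the path. The product has an N8-C4 distance of 1.48 Å at the product end of the path. The saddle point has an N8-C4 distance of 2.34 Å at the transition state. The forecast of 2.05 Å for N8-C4 is 0.29 Å shorter than the calculated value.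

How high is this saddle point? Here is the convention for every energy that comes: energies are given in free energy (harmonic, 1 atm) at ωB97M-V/def2-TZVP//B3LYP-D3(BJ)/ma-def2-SVP (with p functions on hydrogen) in a conductor-like polarizable continuum model of acetonitrile, unless something else is named, and a barrier is counted from the separated molecules; the geometries were optimised in that medium too. For the whole step the calculation has a -4.7 kcal/mol reaction energy in free energy (harmonic, 1 atm) between the separate, relaxed molecules of the two sides at ωB97M-V/def2-TZVP//B3LYP-D3(BJ)/ma-def2-SVP (with p functions on hydrogen) in a conductor-like polarizable continuum model of acetonitrile. The forecaster's guess that the ions would lie uphill from the neutral molecules does not hold at this level. Look at the separate partners for a moment: the gap from the HOMO of partner B to the LUMO of partner A at B3LYP-D3(BJ)/ma-def2-SVP (with p functions on hydrogen), 6.9 eV, is smaller than the gap from the HOMO of partner A to the LUMO of partner B at B3LYP-D3(BJ)/ma-def2-SVP (with p functions on hydrogen), 7.3 eV. The electronic energy can be split over the two partners: the 0.4 kcal/mol of electronic energy to distort partner A, the 24.3 kcal/mol of electronic energy to distort partner B and the electronic interaction energy of -8.0 kcal/mol between them add up to the barrier of 16.7 kcal/mol in electronic energy above the separated molecules at B3LYP-D3(BJ)/ma-def2-SVP (with p functions on hydrogen) in a conductor-like polarizable continuum model of acetonitrile. The continuum enters as well: going from the gas phase to a conductor-like polarizable continuum model of acetonitrile at B3LYP-D3(BJ)/ma-def2-SVP (with p functions on hydrogen), both on the geometries optimised in a conductor-like polarizable continuum model of acetonitrile, in electronic energy, lowers the barrier, counted from the separated molecules, by 8.7 kcal/mol. Now the free energy: keeping the structures of the saddle point and of the minima on both sides as B3LYP-D3(BJ)/ma-def2-SVP (with p functions on hydrogen) gave them, the barrier in free energy (harmonic, 1 atm) above the separated molecules in a conductor-like polarizable continuum model of acetonitrile is 26.1 kcal/mol at B3LYP-D3(BJ)/ma-def2-SVP (with p functions on hydrogen), 29.6 kcal/mol at B3LYP-D3(BJ)/def2-TZVP, 33.9 kcal/mol at PBE0-D3(BJ)/def2-TZVP, 34.5 kcal/mol at ωB97X-D/def2-TZVP and 34.1 kcal/mol at ωB97M-V/def2-TZVP. The blind forecast of 28.5 kcal/mol for the barrier in free energy (harmonic, 1 atm) above the separated molecules at ωB97M-V/def2-TZVP//B3LYP-D3(BJ)/ma-def2-SVP (with p functions on hydrogen) in a conductor-like polarizable continuum model of acetonitrile lies 5.6 kcal/mol under the calculated value.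

Finally, how far have the bonds come at the saddle point? For this question, bond orders are Wiberg bond orders in the IAO basis and charges are IAO charges, at B3LYP-D3(BJ)/ma-def2-SVP (with p functions on hydrogen). Cl7 carries a charge of -0.19 e on Cl7 at the reactant end of the path and then a charge of -0.70 e on Cl7 at the transition state. N8 carries a charge of -0.33 e on N8 at the reactant end of the path and then a charge of -0.22 e on N8 at the transition state. Between the partners, partner A has given up 0.18 e of charge at the transition state, and partner B has taken up 0.18 e of charge at the transition state. The saddle point has a bond order of 0.23 for N8-C4 at the transition state and a bond order of 0.39 for C4-Cl7. N8-C4 has covered 25% of the way to its product bond order, and C4-Cl7 has covered 58% of the way to its product bond order. On average the two forming and breaking bonds stand at 42% of their change in bond order. The blind forecast that the transition state would be late does not hold: this is a central transition state.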